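`CC(C)O[C:1](=[O:5])[CH:6]=[C:4]=[O:8].C1COC([CH:2]=[O:3])O1`

Look first at what sits around the reacting atoms. On your left, C1 carries an isopropoxy group and a double bond to O5, which makes it an ester carbon. C1 is joined to C6, and C6 is joined by a double bond to the ketene carbon C4, which in turn holds O8. In the partner, C2 is an aldehyde carbon: it has a double bond to O3 and it carries a dioxolane ring. Here is the whole step: `CC(C)O[C:1](=[O:5])[CH:6]=[C:4]=[O:8].C1COC([CH:2]=[O:3])O1>>CC(C)O[C:1]1=[CH:6][C:4](=[O:8])[O:3][C@@H:2](C2OCCO2)[O:5]1`.

The step drawn here, read from left to right, is a [4+2] cycloaddition of an alpha-oxoketene with a carbonyl compound to a 1,3-dioxin-4-one.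

Which bonds change as drawn? Two bonds form: O5-C2 and C4-O3. On the way, C2-O3 drops to a single bond, O5-C1 drops to a single bond, C6-C4 drops to a single bond and C1-C6 rises to a double bond.

What would you expect from these structures alone? The forecaster reasoned that the ketene carbon C4 would be a strong electrophile for the lone pair of O3. The forecaster thought the ketene would lose little conjugation in bending. It reasoned that the acetal on C2 would make O3 a somewhat poorer donor, and it thought C2 would become a better electrophile. The forecaster reasoned that two sigma bonds would replace two pi bonds and that the step should run clearly downhill.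

So how high is the climb? First, our terms: the level is ωB97M-V/def2-TZVP//B3LYP-D3(BJ)/def2-SVP in the gas phase and the energies are given in electronic energy, unless something else is named; a barrier is counted from the separated molecules. For this saddle point the calculation finds a barrier in electronic energy above the separated molecules at ωB97M-V/def2-TZVP//B3LYP-D3(BJ)/def2-SVP in the gas phase that comes to 1.6 kcal/mol. The blind forecast of 12.0 kcal/mol for the barrier in electronic energy above the separated molecules at ωB97M-V/def2-TZVP//B3LYP-D3(BJ)/def2-SVP in the gas phase came out 10.4 kcal/mol too high.

And if your zero is the complex of the two partners? Then the same saddle point carries a barrier in electronic energy above the complex of the two partners at ωB97M-V/def2-TZVP//B3LYP-D3(BJ)/def2-SVP in the gas phase that comes to 7.8 kcal/mol.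

Now return to the separated molecules and change the kind of energy, one term at a time. Zero-point vibrations come in with a barrier in electronic energy with zero-point energy above the separated molecules at ωB97M-V/def2-TZVP//B3LYP-D3(BJ)/def2-SVP in the gas phase that comes to 3.8 kcal/mol. Enthalpy brings a barrier in enthalpy above the separated molecules at ωB97M-V/def2-TZVP//B3LYP-D3(BJ)/def2-SVP in the gas phase that comes to 2.8 kcal/mol. What about free energy? The harmonic treatment yields a barrier in free energy (harmonic, 1 atm) above the separated molecules at ωB97M-V/def2-TZVP//B3LYP-D3(BJ)/def2-SVP in the gas phase that comes to 18.3 kcal/mol. A separate treatment of the low modes yields a barrier in free energy (low modes after Grimme, 1 atm) above the separated molecules at ωB97M-V/def2-TZVP//B3LYP-D3(BJ)/def2-SVP in the gas phase that comes to 18.6 kcal/mol.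

One choice remains. The standard state is the reference concentration at which every molecule is counted, for a dissolved species a fixed number of moles per litre in place of a fixed gas pressure. On that reference the harmonic treatment gives a barrier in free energy (harmonic, 1 M) above the separated molecules at ωB97M-V/def2-TZVP//B3LYP-D3(BJ)/def2-SVP in the gas phase that comes to 16.4 kcal/mol. The low-mode treatment gives a barrier in free energy (low modes after Grimme, 1 M) above the separated molecules at ωB97M-V/def2-TZVP//B3LYP-D3(BJ)/def2-SVP in the gas phase that comes to 16.7 kcal/mol.

Where does the step lead? The separated molecules show a reaction energy of -22.8 kcal/mol in electronic energy between the separate, relaxed molecules of the two sides at ωB97M-V/def2-TZVP//B3LYP-D3(BJ)/def2-SVP in the gas phase. The blind forecast of -24.0 kcal/mol for the reaction energy in electronic energy between the separate, relaxed molecules of the two sides at ωB97M-V/def2-TZVP//B3LYP-D3(BJ)/def2-SVP in the gas phase came out 1.2 kcal/mol too low, which counts as a hit. The path itself has a reaction energy of -16.6 kcal/mol in electronic energy between the minima at the two ends of the path at ωB97M-V/def2-TZVP//B3LYP-D3(BJ)/def2-SVP in the gas phase. The geometry method gives a reaction energy of -16.6 kcal/mol in electronic energy between the minima at the two ends of the path at B3LYP-D3(BJ)/def2-SVP in the gas phase.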